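`[CH:6]#[N+:8][CH2-:9].CCOC[C:4]#[CH:2]>>CCOC[C:4]1=[CH:2][CH:6]=[N:8][CH2:9]1`

`c1ccc([C:6]#[N+:8][CH2-:9])cc1.CCOC[C:4]#[CH:2]>>CCOC[C:4]1=[CH:2][C:6](c2ccccc2)=[N:8][CH2:9]1`

The pair shown is made of two reactions of a single class: from left to right as drawn, a 1,3-dipolar cycloaddition of a nitrile ylide to an alkyne each time.

The single change between the two reactions sits on C6: the hydrogen member has a hydrogen atom there, and the phenyl member has a phenyl group. On the left-hand side of each reaction stand two separate molecules. One is the nitrile ylide, the chain C6, N8, C9, with a positive formal charge on N8 and a negative formal charge on the methylene carbon C9. The other is the alkyne, with its triple bond C2-C4; C2 bears a hydrogen atom and C4 an ethoxymethyl group. The right-hand side of each reaction is one neutral molecule with a five-membered ring. That ring runs through C4, C2, C6, N8 and C9 and closes back on C4. Two bonds are new on the right-hand side: C6-C2 joins the carbon end of the ylide to the terminal alkyne carbon, and C9-C4 joins the methylene end to the alkyne carbon that bears the ethoxymethyl group. No pair of atoms bonded on the left-hand side stands unbonded on the right-hand side. C2-C4 is a double bond there, the carbon-nitrogen triple bond of the ylide is a carbon-nitrogen double bond, and the formal charges are gone. On both sides, the varied group stands directly on C6, an atom whose bonds change: C6 is one end of the new bond C6-C2.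

The level B3LYP-D3(BJ)/def2-SVP and electronic energy are common to the four reaction energies; a difference of 1.0 kcal/mol or less is too close to call; above that, the lower reaction energy is the more negative or less positive one; in the solvent model no structure is relaxed again: reactants and products stand as optimised in the gas phase; both reaction energies are defined alike: the difference between the separate, relaxed molecules of the two sides, with the left-hand side subtracted.

In the gas phase the reaction energy of the hydrogen member is -94.5 kcal/mol and that of the phenyl member -95.5 kcal/mol; with a difference of 1.0 kcal/mol no lower member is named.

The hydrogen member's reaction energy in a conductor-like polarizable continuum model of acetonitrile amounts to -93.3 kcal/mol, the phenyl member's to -94.6 kcal/mol; the phenyl member's reaction energy is the lower of the two, by 1.3 kcal/mol.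

Run the phenyl member's reaction forwards and the hydrogen member's backwards, on paper: the energy of that exchange is the phenyl member's reaction energy less the hydrogen member's.

Putting the conductor-like model of acetonitrile in place of the gas phase shifts the hydrogen member's reaction energy by +1.2 kcal/mol and the phenyl member's by +0.9 kcal/mol: the difference goes from -1.0 kcal/mol to -1.3 kcal/mol, a change of 0.3 kcal/mol.

The count for this class covers 175 pairs built from 187 reactions: the median shift of a reaction energy is 1.0 kcal/mol in size, the median change of a difference 0.3 kcal/mol; eight in ten differences change by 0.6 kcal/mol or less; ranking is possible in the gas phase for 99 pairs: in the conductor-like model of acetonitrile the ranking comes out the same in 87, opposite in none, too close to call in 12; this pair was itself counted.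

For one more pair from the class, no correction is applied: the difference in the gas phase is taken over in the conductor-like model of acetonitrile, and eight times out of ten that misses by 0.6 kcal/mol or less; the lower member stays the lower in 87 of 99 pairs that can be ranked; one reaction energy alone shifts by 1.0 kcal/mol in the median, at least double the 0.3 kcal/mol of a difference; the counts compare one setting with the other and give no verdict on the continuum model.

The rule, applied to this pair, misses by 0.3 kcal/mol, within the 0.6 kcal/mol allowed; and a ranking is possible in the conductor-like model of acetonitrile (the phenyl member lower) but not in the gas phase.

How often such an estimate holds was counted on some computed cases of the class; for further cases it may hold less often.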